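What sits on the reacting atoms in `C/[CH:7]=[CH:5]\N.[H]/N=[CH:3]/[O:4]C>>[H]/N=[CH:3]/[C@H:5](N)[C@H:7](C)[O:4]C`?

In the first molecule, the alkene carbon C5 bears an amino group and one hydrogen. Its partner in the double bond, C7, bears a methyl group and one hydrogen. In the second molecule, C3 bears one hydrogen, a doubly bonded nitrogen with a hydrogen of its own, and the oxygen O4. The other neighbour of O4 is a methyl group, which makes O4 the oxygen of a methoxy group on C3.

The class of this step gathers steps that start from two molecules, drawn from a public data set and recomputed alike, in each of which, as here, a carbon-carbon bond forms, a carbon-oxygen bond forms, a carbon-oxygen bond breaks and a carbon-carbon double bond becomes a single bond. Membership goes by the changing bonds and by which of them share an atom, not by what else the molecules bear; the largest member has 10 non-hydrogen atoms.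

Which bonds change between these atoms? C3-C5 forms and joins the two molecules. The methoxy group changes carbon: O4-C7 forms and C3-O4 breaks. C5-C7 drops to a single bond. At the saddle point, C3, C5, C7 and O4 are the reacting atoms of a ring of four atoms.

What is new in the product? C3 now bears C5 in place of O4. C5 now bears C3 as well as its amino group, and C7 now bears O4 as well as its methyl group. Both C5 and C7 are drawn as stereocentres.

Both barriers are electronic energies in the gas phase, counted from the separated molecules, on geometries from B3LYP-D3(BJ)/def2-SVP.

At B3LYP/def2-SVP this step's barrier is 65.7 kcal/mol, at B3LYP-D3(BJ)/def2-SVP 59.2 kcal/mol: a move by -6.5 kcal/mol. In its class, 179 steps computed alike, the same change comes to -6.4 kcal/mol in the median and to between -8.1 kcal/mol and -5.2 kcal/mol in eight of ten: this step lies inside that span. The barrier at B3LYP-D3(BJ)/def2-SVP of a next step computed alike is estimated by its barrier at B3LYP/def2-SVP with the class's median added, give or take 1.7 kcal/mol: of the steps counted, eight of ten or more bear that out. With nothing added this step's barriers at B3LYP/def2-SVP and at B3LYP-D3(BJ)/def2-SVP lie 6.5 kcal/mol apart; adding the median gives 59.3 kcal/mol and leaves 0.1 kcal/mol: within the allowance. This step belongs to the 179 steps counted.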